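I take the reaction as drawn: `COC(=O)C[N+:5](=[CH2:9])[O-:7].FC(F)(F)C[C:2]#[CH:8]>>COC(=O)C[N:5]1[CH2:9][C:2](CC(F)(F)F)=[CH:8][O:7]1`

I look at the groups around the reacting atoms. N5 bears a formal positive charge and O7 a formal negative one. N5 also carries a methylene that leads on to the methyl ester group. C9 is a bare methylene end, double-bonded to N5. On the other partner, C8 is the terminal alkyne carbon with its one hydrogen. C2 carries a methylene, and that methylene carries the trifluoromethyl group.

As drawn, from left to right, this step is a 1,3-dipolar cycloaddition of a nitrone to an alkyne.

Now I commit to the bond changes. Two bonds form: C9-C2 and O7-C8. C9-N5 drops to a single bond. C2-C8 ends as a double bond. The product ring holds N5, C9, C2, C8 and O7, which makes five atoms.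

How high is the barrier? I have only a forecast to go on. The forecaster reasoned that the trifluoromethyl group would act inductively and make the alkyne a better electrophilic partner. It thought the ester group would exert a mild inductive pull on the other partner. The forecaster concluded that both partners were activated to some degree. The forecaster reasoned that the new sigma bonds should make the step strongly exothermic. It thought the weak nitrogen-oxygen bond in the ring would temper that.

Now I need numbers. Here the level is ωB97M-V/def2-TZVP//B3LYP-D3(BJ)/def2-SVP in the gas phase, energies are told in electronic energy and a barrier is measured from the separated molecules, save where something else is named.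

The calculation gives a barrier that comes to 9.4 kcal/mol above the separated molecules, in electronic energy at ωB97M-V/def2-TZVP//B3LYP-D3(BJ)/def2-SVP in the gas phase.

The blind forecast of 14.0 kcal/mol for the barrier in electronic energy above the separated molecules at ωB97M-V/def2-TZVP//B3LYP-D3(BJ)/def2-SVP in the gas phase lies 4.6 kcal/mol over the calculated value.

I go through the kinds of energy one by one. Zero-point energy is the next term, and with it I reach a barrier that comes to 11.0 kcal/mol above the separated molecules, in electronic energy with zero-point energy at ωB97M-V/def2-TZVP//B3LYP-D3(BJ)/def2-SVP in the gas phase. Enthalpy comes next, at a barrier that comes to 10.4 kcal/mol above the separated molecules, in enthalpy at ωB97M-V/def2-TZVP//B3LYP-D3(BJ)/def2-SVP in the gas phase. For free energy I take a barrier that comes to 25.0 kcal/mol above the separated molecules, in free energy (harmonic, 1 atm) at ωB97M-V/def2-TZVP//B3LYP-D3(BJ)/def2-SVP in the gas phase. A new treatment of the low modes brings me to a barrier that comes to 25.5 kcal/mol above the separated molecules, in free energy (low modes after Grimme, 1 atm) at ωB97M-V/def2-TZVP//B3LYP-D3(BJ)/def2-SVP in the gas phase.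

One term remains. The standard state of a free energy for dissolved species is the reference concentration at which every species is counted. I switch to it and find a barrier that comes to 23.1 kcal/mol above the separated molecules, in free energy (harmonic, 1 M) at ωB97M-V/def2-TZVP//B3LYP-D3(BJ)/def2-SVP in the gas phase. With the low modes treated as well, I have a barrier that comes to 23.6 kcal/mol above the separated molecules, in free energy (low modes after Grimme, 1 M) at ωB97M-V/def2-TZVP//B3LYP-D3(BJ)/def2-SVP in the gas phase.

Now I hold the geometries still and change the method. Keeping the structures of the saddle point and of the minima on both sides as B3LYP-D3(BJ)/def2-SVP gave them, the barrier in electronic energy above the separated molecules in the gas phase is 2.8 kcal/mol at B3LYP-D3(BJ)/def2-SVP, 11.3 kcal/mol at B3LYP/6-31G(d), 8.4 kcal/mol at M06-2X/6-311+G(d,p), 6.2 kcal/mol at ωB97X-D/def2-SVP and 9.4 kcal/mol at ωB97M-V/def2-TZVP.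

I take the shifts one at a time. Set against B3LYP-D3(BJ)/def2-SVP, B3LYP/6-31G(d)//B3LYP-D3(BJ)/def2-SVP raises the barrier, counted from the separated molecules, by 8.5 kcal/mol; both barriers are in electronic energy in the gas phase. Next, set against B3LYP-D3(BJ)/def2-SVP, M06-2X/6-311+G(d,p)//B3LYP-D3(BJ)/def2-SVP raises the barrier, counted from the separated molecules, by 5.6 kcal/mol; both barriers are in electronic energy in the gas phase. Then, set against B3LYP-D3(BJ)/def2-SVP, ωB97X-D/def2-SVP//B3LYP-D3(BJ)/def2-SVP raises the barrier, counted from the separated molecules, by 3.4 kcal/mol; both barriers are in electronic energy in the gas phase.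

Where does the step lead?

The step has a reaction energy of -47.6 kcal/mol between the minima at the two ends of the path, in electronic energy at ωB97M-V/def2-TZVP//B3LYP-D3(BJ)/def2-SVP in the gas phase.

I also have a reaction energy of -45.8 kcal/mol between the minima at the two ends of the path, in electronic energy at B3LYP-D3(BJ)/def2-SVP in the gas phase.

The two sides show a reaction energy of -54.3 kcal/mol between the separate, relaxed molecules of the two sides, in electronic energy at ωB97M-V/def2-TZVP//B3LYP-D3(BJ)/def2-SVP in the gas phase.

The blind forecast of -35.0 kcal/mol for the reaction energy in electronic energy between the separate, relaxed molecules of the two sides at ωB97M-V/def2-TZVP//B3LYP-D3(BJ)/def2-SVP in the gas phase lies 19.3 kcal/mol over the calculated value.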